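On the left of `O=[S@@:4](C1OCCO1)[O:8][CH2:2][CH:5]=[CH2:6]>>O=[S@:4](C1OCCO1)([CH2:6][CH:5]=[CH2:2])=[O:8]`, sulfur S4 bears a doubly bonded oxygen, a carbon that stands between the two oxygens of a five-membered ring, and the singly bonded oxygen O8. O8 carries the methylene carbon C2, and C2 is joined to C5, which has a double bond to the terminal methylene carbon C6.

As drawn, from left to right, this step is a [2,3] rearrangement of an allyl sulfinate to an allyl sulfone.

Which bonds change between the labelled atoms? C6-S4 forms, and C2-O8 breaks. C6-C5 drops to a single bond, C5-C2 rises to a double bond, and O8-S4 rises to a double bond.

What stands at the reacting atoms on the right? S4 has four neighbours there: two doubly bonded oxygens, one of them O8, the ring carbon, and C6. C6 is a methylene carbon between S4 and C5, and C2 is the terminal methylene carbon of the alkene.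

Which atoms make up the saddle point's ring? S4, O8, C2, C5 and C6, the reacting atoms, form a ring of five atoms there.

Every barrier here is an electronic energy at B3LYP-D3(BJ)/def2-SVP; as its zero a barrier has the reactant at its lowest located minimum; nothing was optimised in a solvent model: the gas-phase geometries are kept, and the energy in such a model is computed on them as they are. For this step the calculation gives a barrier of 31.1 kcal/mol in a conductor-like polarizable continuum model of acetonitrile and of 31.8 kcal/mol in the SMD (solvation model based on density) continuum model of acetonitrile; that makes a shift of +0.7 kcal/mol. In the class as counted, 96 steps, the median of the shifts is +0.5 kcal/mol, and +0.3 kcal/mol to +0.9 kcal/mol is the span of eight in ten; this step, itself counted, lies within that span. For a further step that belongs to this class, the estimate of the barrier in the SMD model of acetonitrile is the value in the conductor-like model of acetonitrile plus 0.5 kcal/mol, plus or minus 0.4 kcal/mol, the farthest that the span runs from its median; the margin tells how well the one model's barrier can stand in for the other's, nothing on either model's accuracy; with 0.4 kcal/mol of margin on 0.5 kcal/mol, eight cases of ten share the sign of the shift, while its size runs from +0.3 kcal/mol to +0.9 kcal/mol. This step's barrier by the rule is 31.1 kcal/mol plus 0.5 kcal/mol, which is 31.6 kcal/mol; computed in the SMD model of acetonitrile, the barrier is 31.8 kcal/mol; the two lie 0.2 kcal/mol apart, inside the margin; with nothing added the gap would be 0.7 kcal/mol.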